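In `C/[N:7]=[N+:6](\C)[N-:9]C(=O)C(F)(F)F.C[C:5](CC#N)=[CH2:2]>>C[N:7]1[N:6](C)[N:9](C(=O)C(F)(F)F)[CH2:2][C@@:5]1(C)CC#N` you have two bonds to make, N7-C5 and N9-C2. Which bonds are drawn double on the left and single on the right? N7-N6 and C5-C2: each drops to a single bond. As drawn, from left to right, this step is a 1,3-dipolar cycloaddition of an azimine to an alkene.

Take the azimine. It is an open chain of three nitrogens, N7, N6 and N9, with N6 in the middle. N7 carries a methyl group and is double-bonded to N6. N6 carries the formal positive charge and a second methyl group. N9 carries the formal negative charge and a trifluoroacetyl group, joined through its carbonyl carbon.

What does the alkene bring? Its double bond runs between C5 and C2. C2 is a methylene end with two hydrogens. C5 carries a methyl group and a cyanomethyl group, whose methylene carbon links the cyano group to C5.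

What is new in the product? A neutral five-membered ring of N7, N6, N9, C2 and C5, with no formal charges left. N7 now bears its methyl group, N6 and C5. N9 bears N6, C2 and the trifluoroacetyl group. C2 bears N9, C5 and two hydrogens. C5 bears N7, C2, the methyl group and the cyanomethyl group, and it is a stereocentre, drawn with one configuration.

The two barriers are taken from the separated molecules; one level serves throughout, B3LYP-D3(BJ)/def2-SVP in the gas phase, for geometries and harmonic frequencies too; in this class two molecules meet at the saddle point. The energy that vibrations keep at absolute zero, the zero-point energy, differs between starting point and saddle point: that difference is added to the electronic barrier. This step's barrier: 4.2 kcal/mol in electronic energy, 5.9 kcal/mol with zero-point energy; the correction is +1.7 kcal/mol. Among 198 steps of this class the correction runs from +1.2 kcal/mol to +2.0 kcal/mol in four cases of five, with +1.6 kcal/mol as its median; the step told here lies inside that range. The rule to carry over: electronic barrier plus 1.6 kcal/mol gives the barrier with zero-point energy, within 0.4 kcal/mol for at least four in five counted steps. Here: 4.2 kcal/mol plus 1.6 kcal/mol makes 5.8 kcal/mol, against 5.9 kcal/mol computed: 0.1 kcal/mol apart, inside the margin. The transition state computed for this step is the endo one. On the same geometries the more reliable ωB97M-V/def2-TZVP gives this step an electronic barrier of 13.4 kcal/mol.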